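The step as drawn: `C[C@@:4]1([CH2:1][C:3]#N)C[NH:7]1>>C[C:4](C[NH:7][C:3]#N)=[CH2:1]`. This step is classed by the bonds that change in it: a carbon-nitrogen bond forms, a carbon-carbon bond breaks, a carbon-nitrogen bond breaks and a carbon-carbon single bond becomes a double bond; the other members are steps that start from one molecule, taken from two public data sets and computed anew, that share this pattern. The class takes in which changing bonds share an atom and leaves out all else in a structure; in size the members go up to 10 non-hydrogen atoms.

Start with the groups on the reacting atoms. C4 is a quaternary ring carbon carrying a methyl group and a cyanomethyl arm, and it is a stereocentre as drawn. The arm is the methylene C1 joined to the cyano carbon C3. The ring is an aziridine, a three-membered ring of C4, N7 and one unlabelled methylene carbon. N7 is the ring nitrogen, and its one bond outside the ring goes to hydrogen.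

In this step C1-C3 breaks and C3-N7 forms, which moves the cyano group from carbon onto the ring nitrogen. C4-N7 breaks in the same step, and that opens the ring. C4-C1 rises to a double bond. At the saddle point the reacting atoms C1, C3, N7 and C4 form a ring of four atoms.

The product is an open chain with a terminal methylene at C1, double-bonded to C4, and with the cyano group on N7. Electronic energies in the gas phase, barriers from the minimum at the reactant end of the path; both levels on geometries from B3LYP-D3(BJ)/def2-SVP. From B3LYP-D3(BJ)/def2-SVP to ωB97M-V/def2-TZVP this step's barrier goes from 64.4 kcal/mol to 69.4 kcal/mol: by +5.0 kcal/mol. Its class, 419 steps computed alike, has a median of +3.8 kcal/mol for that change, with eight of ten from +0.7 kcal/mol to +7.7 kcal/mol: this step lies inside that span. The class moves by +3.8 kcal/mol in the median, by less than its allowance; on a single step the median may help or not; for a next step of this class computed alike, add the class's median to its barrier at B3LYP-D3(BJ)/def2-SVP and allow 3.9 kcal/mol either way for the barrier at ωB97M-V/def2-TZVP: the sum lay that near in eight of ten or more of the steps counted. Two distances for this step: 5.0 kcal/mol between its barriers at B3LYP-D3(BJ)/def2-SVP and at ωB97M-V/def2-TZVP as they stand, 1.2 kcal/mol once the median is added (68.2 kcal/mol): the latter is within the allowance. This step is one of the 419 steps counted.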